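`C[Si:1](C)(C)[CH2:7][C:8](c1c(F)c(F)c(F)c(F)c1F)=[O:2]`

Three methyl groups sit on Si1 and a pentafluorophenyl ring sits on C8, on both sides of the reaction: `C[Si:1](C)(C)[CH2:7][C:8](c1c(F)c(F)c(F)c(F)c1F)=[O:2]>>C[Si:1](C)(C)[O:2][C:8](c1c(F)c(F)c(F)c(F)c1F)=[CH2:7]`. That ring has six carbon atoms, and five of them bear a fluorine atom each. The sixth ring carbon is the one bonded to C8, and a fluorine-bearing ring carbon stands on either side of it.

As drawn, from left to right, this step is a 1,3-shift of a silyl group from carbon to oxygen.

What is the molecule on the left? It is a ketone. C8 is the carbonyl carbon, doubly bonded to O2 and singly bonded to C7 and to the ring. C7 is a methylene carbon with two hydrogens, and it links C8 to Si1. Si1 has four carbon neighbours: the three methyl carbons and C7. O2 has C8 as its one neighbour.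

What is the molecule on the right? It is a silyl enol ether. C7 and C8 are joined by a double bond, and C7 is a methylene end with two hydrogens. C8 bears O2 and the ring. O2 has two neighbours, C8 and Si1, and Si1 is bonded to the three methyl carbons and to O2.

Which bonds change between these two structures? Si1-O2 forms and Si1-C7 breaks. In the same step, C7-C8 rises to a double bond and C8-O2 drops to a single bond. The carbon-oxygen double bond of the ketone gives way to a carbon-carbon double bond.

Which groups stay where they are? The three methyl groups stay on Si1, the ring stays on C8, and the two hydrogens stay on C7. Si1 with its methyl groups leaves C7 and ends on O2, the two atoms that flank C8.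

How do the two sides compare in their atoms? The step has one reactant and one product, and the two are isomers, each neutral as drawn.

How far a bond has come means the share that it has made of its change in Wiberg bond order between the path's two ends; energies are electronic, at B3LYP-D3(BJ)/def2-SVP, in the gas phase, counted from the minimum at the reactant end of the path. The step has a barrier of 35.3 kcal/mol and a reaction energy of -8.7 kcal/mol. The saddle point in numbers: Si1-O2 2.01 Å (bond order 0.38) and Si1-C7 2.31 Å (bond order 0.35).

The 56 steps of its class, computed alike, have a median of 54% for how far the two forming and breaking bonds have come at the saddle point, and eight of ten lie between 52% and 55%; here it is 54% on the mean: this step lies at that median. Up to a reaction energy of -7.7 kcal/mol, their median, these steps make up the more downhill half, with saddle points at a median of 54%; the other half at 54%: within a point of each other: in this class the two halves do not part; this step is of the more downhill half. Three classes computed alike, in the order of their median reaction energies, each with that median and with the median of how far the bonds have come at its saddle points: a [4+2] cycloaddition of an alpha-oxoketene with an alkyne to a 4H-pyran-4-one, 102 steps: -58.8 kcal/mol, 24%; this step's class, 56 steps: -7.7 kcal/mol, 54%; a four-centre elimination of a hydrogen halide, 30 steps: +14.2 kcal/mol, 50%. Within 2 points of the median of this step's class: there lie eight of ten or more of its steps, and so much a next step of the class has to allow for.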